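What is the barrier of the step `COC(=O)[C:9]1=[C:1](C(OC)OC)[CH2:3][N:5]=[N:4][CH2:6]1>>COC(=O)[C:9]([C:1](C(OC)OC)=[CH2:3])=[CH2:6].[N:5]#[N:4]`, and what does that word cover when one saddle point can be quoted in several kinds of energy?

The reactant is a six-membered ring. C9 carries the ester group and C1 carries the dimethoxymethyl group, and these two carbons share the ring double bond. The methylene carbon C3 is bonded to C1, and the methylene carbon C6 is bonded to C9. C3 is also bonded to N5 and C6 to N4, while N5 and N4 share a double bond. As drawn, C3-N5 and C6-N4 break. C3-C1 and C9-C6 each rise to a double bond, C1-C9 drops to a single bond, and N4-N5 becomes the triple bond of dinitrogen.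

The step drawn here, read from left to right, is a retro-Diels-Alder loss of dinitrogen from a 3,6-dihydropyridazine to a diene.

The forecaster pictured a barrier set mainly by the cost of stretching two carbon-nitrogen bonds while the new bonds were still poorly developed. Dinitrogen should be an exceptionally stable molecule to release. The forecaster reasoned that the carbon fragment would gain two double bonds in conjugation with each other and with the ester carbonyl. The forecaster expected a reaction energy governed by these gains.

For the height of the saddle point, the level is ωB97M-V/def2-TZVP//B3LYP-D3(BJ)/def2-SVP in the gas phase and the energies are given in electronic energy, unless something else is named; a barrier is counted from the reactant at its lowest located minimum. The calculation gives a 13.5 kcal/mol barrier in electronic energy above the reactant at its lowest located minimum at ωB97M-V/def2-TZVP//B3LYP-D3(BJ)/def2-SVP in the gas phase.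

The blind forecast of 32.0 kcal/mol for the barrier in electronic energy above the reactant at its lowest located minimum at ωB97M-V/def2-TZVP//B3LYP-D3(BJ)/def2-SVP in the gas phase lies 18.5 kcal/mol over the calculated value.

The other kinds of energy belong to the same saddle point. Zero-point vibration is the first correction, and it gives an 11.7 kcal/mol barrier in electronic energy with zero-point energy above the reactant at its lowest located minimum at ωB97M-V/def2-TZVP//B3LYP-D3(BJ)/def2-SVP in the gas phase. The thermal terms then give an 11.8 kcal/mol barrier in enthalpy above the reactant at its lowest located minimum at ωB97M-V/def2-TZVP//B3LYP-D3(BJ)/def2-SVP in the gas phase. Next comes an 11.8 kcal/mol barrier in free energy (harmonic, 1 atm) above the reactant at its lowest located minimum at ωB97M-V/def2-TZVP//B3LYP-D3(BJ)/def2-SVP in the gas phase. The treatment of the low modes gives an 11.7 kcal/mol barrier in free energy (low modes after Grimme, 1 atm) above the reactant at its lowest located minimum at ωB97M-V/def2-TZVP//B3LYP-D3(BJ)/def2-SVP in the gas phase.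

The standard state of a free energy names the reference condition of each species, and for a dissolved species that condition is a fixed molar concentration where a gas is referred to a fixed pressure. The change of standard state then gives an 11.7 kcal/mol barrier in free energy (low modes after Grimme, 1 M) above the reactant at its lowest located minimum at ωB97M-V/def2-TZVP//B3LYP-D3(BJ)/def2-SVP in the gas phase.

What remains is where the step leads. The step has a reaction energy of -36.5 kcal/mol in electronic energy between the minima at the two ends of the path at ωB97M-V/def2-TZVP//B3LYP-D3(BJ)/def2-SVP in the gas phase. The path shows a reaction energy of -30.4 kcal/mol in electronic energy between the minima at the two ends of the path at B3LYP-D3(BJ)/def2-SVP in the gas phase. The calculation finds a reaction energy of -33.9 kcal/mol in electronic energy between the separate, relaxed molecules of the two sides at ωB97M-V/def2-TZVP//B3LYP-D3(BJ)/def2-SVP in the gas phase.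

The blind forecast of -52.0 kcal/mol for the reaction energy in electronic energy between the separate, relaxed molecules of the two sides at ωB97M-V/def2-TZVP//B3LYP-D3(BJ)/def2-SVP in the gas phase lies 18.1 kcal/mol under the calculated value.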